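The forecaster could see the two drawn reactants, the drawn product, the list of bonds that change, and the question that was put. It could see no energy, no optimised geometry, no orbital energy and no charge. The reaction is `C=CC[N+:8](=[CH2:1])[O-:6].CC(=O)[C:7]#[CH:9]>>C=CC[N:8]1[CH2:1][CH:9]=[C:7](C(C)=O)[O:6]1`, and partner A is `C=CC[N+:8](=[CH2:1])[O-:6]`, which bears C1, O6 and N8, and partner B is `[CH:9]#[C:7]C(C)=O`, which bears C7 and C9. As drawn, C1 is an unsubstituted methylene carbon doubly bonded to N8, N8 carries an allyl group and a formal positive charge, and O6 carries the formal negative charge. In the other molecule C9 is the terminal carbon of the triple bond, and C7 is the inner one, with an acetyl group attached. The new bonds are C1-C9 and O6-C7. The product is a ring of five atoms, in which the acetyl-bearing carbon stands next to the ring oxygen.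

From these structures the forecaster reasoned that the acetyl group would pull the empty orbital of the alkyne down in energy. It reasoned that the filled orbital of the three-atom unit and this empty orbital would therefore carry the main interaction. The forecaster thought that the weight of the empty orbital would lie chiefly on the terminal alkyne carbon, and, mistakenly, that the weight of the filled orbital would lie chiefly on the methylene carbon, whereas in a nitrone such as partner A it is larger on the oxygen. The carbon-carbon bond was accordingly expected to be the shorter of the two forming bonds at the transition state, and the carbon-oxygen bond was expected to be the longer. For the barrier, the forecaster argued that a linear alkyne would have to bend, which should cost energy. It reasoned further that the acetyl group should bring the barrier down against that of a plain alkyne. The forecaster pictured both forming bonds as still long and the alkyne as only partly bent, so an early transition state was expected.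

The geometry of the saddle point comes before any energy. In the optimised structure the reacting atoms form a ring of five atoms, with C1-C9 measuring 2.05 Å at the transition state. For this carbon-carbon contact, the forecast of 2.15 Å for C1-C9 came out 0.10 Å too long, which counts as a hit. The second contact of the ring appears as O6-C7 measuring 2.36 Å. The forecast of 2.45 Å for O6-C7 came out 0.09 Å too long, which counts as a hit. For scale, the finished ring has C1-C9 measuring 1.50 Å at the product end of the path and O6-C7 measuring 1.37 Å.

Lengths say where the atoms stand; how much bonding they share is a separate quantity and needs a definition: charges are IAO charges and bond orders are Wiberg bond orders in the IAO basis, at B3LYP-D3(BJ)/def2-SVP. By that definition the bond order of C1-C9 at the transition state, 0.42, is larger than that of O6-C7, 0.20. Within the two molecules themselves, the calculation finds C1-N8 with a bond order of 1.35 at the transition state and C9-C7 with a bond order of 2.45. Set against the whole change that each forming bond undergoes, C1-C9 stands at 40% of its change in bond order, whereas O6-C7 stands at 18% of its change in bond order. Across the pair, the two forming bonds have made 29% of their change in bond order on average. On the position of the saddle point along the path, the blind forecast that the transition state would be early holds: the saddle point is early.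

There remains the height of that saddle point, and a convention has to be fixed for it: energies are given in electronic energy with zero-point energy at ωB97M-V/def2-TZVP//B3LYP-D3(BJ)/def2-SVP in the gas phase, unless something else is named, and a barrier is counted from the separated molecules. The product side lies at a reaction energy in electronic energy with zero-point energy between the separate, relaxed molecules of the two sides at ωB97M-V/def2-TZVP//B3LYP-D3(BJ)/def2-SVP in the gas phase that comes to -50.6 kcal/mol. The climb to the saddle point comes out as a barrier of 8.6 kcal/mol in electronic energy with zero-point energy above the separated molecules at ωB97M-V/def2-TZVP//B3LYP-D3(BJ)/def2-SVP in the gas phase. Regarding this quantity, the blind forecast of 12.0 kcal/mol for the barrier in electronic energy with zero-point energy above the separated molecules at ωB97M-V/def2-TZVP//B3LYP-D3(BJ)/def2-SVP in the gas phase came out 3.4 kcal/mol too high.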